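The groups at the reacting atoms can be read from the drawing: `c1coc(-c2ccc[n:1]c2)c1.C[C:4](=[O:3])[O:8][OH:7]>>c1coc(-c2ccc[n+:1]([O-:7])c2)c1.C[C:4]([OH:3])=[O:8]`.

The step drawn here, read from left to right, is an oxidation of a pyridine at nitrogen to its N-oxide by a peracid.

What surrounds the nitrogen? N1 is the ring nitrogen of the pyridine in `c1c[n:1]cc(-c2ccco2)c1`, and it is bonded to two ring carbons, each of which bears a hydrogen. One of these two carbons is bonded to the pyridine carbon that carries the furan ring. The link between the two rings runs to the furan carbon next to the furan oxygen. N1 itself carries no substituent and no formal charge.

What surrounds the peroxide oxygens? In `C[C:4](=[O:3])[O:8][OH:7]`, peracetic acid, O7 bears H7 and is bonded to O8. O8 is bonded to C4, which carries a methyl group and is double-bonded to O3.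

Which bonds change at the oxygen that is transferred? O7 passes from O8 to N1: O7-O8 breaks and N1-O7 forms. H7 passes from O7 to O3: O7-H7 breaks and H7-O3 forms.

What becomes of the acid's carbon? C4-O3 drops to a single bond and O8-C4 rises to a double bond, which gives acetic acid, `C[C:4](=[O:8])[OH:3]`, with the former H7 on O3.

What charges does the drawn product bear? In `[O-:7][n+:1]1cccc(-c2ccco2)c1`, N1 has a formal positive charge and O7 a formal negative charge.

Barriers are heights above the separated molecules; a solvent model enters by single points alone, on the geometries optimised in the gas phase; the level is B3LYP-D3(BJ)/def2-SVP throughout, and the kind of energy is electronic.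

This step has a barrier of 12.0 kcal/mol in the gas phase and one of 9.9 kcal/mol in a conductor-like polarizable continuum model of toluene; the shift with the change of medium is -2.1 kcal/mol.

With 57 steps of this class counted, the shifts centre on a median of -2.4 kcal/mol, with eight of ten inside -2.8 kcal/mol to -1.7 kcal/mol; this step belongs to those counted and lies within that span.

For a further step that belongs to this class, the class's rule gives that step's barrier in the conductor-like model of toluene as the one in the gas phase less 2.4 kcal/mol, plus or minus 0.7 kcal/mol, the span's greatest distance from the median; the margin is as wide as the shift scatters in the class and says nothing of a model's accuracy.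

With this step's own numbers the rule reads 12.0 kcal/mol less 2.4 kcal/mol, or 9.6 kcal/mol; in the conductor-like model of toluene the calculation finds 9.9 kcal/mol; the two lie 0.3 kcal/mol apart, inside the margin; the barrier in the gas phase, left as it is, lies 2.1 kcal/mol from the value computed in the conductor-like model of toluene.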